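`COC(=O)[C:2](/[CH:7]=[N:1]/C(C)C)=[N+:3]=[N-:8]`

A: C2 carries the ester group and the diazo unit, N3 bound to it and N8 at the end. Its neighbour C7 has one hydrogen and a double bond to N1, and N1 bears the isopropyl group. As drawn, the step is `COC(=O)[C:2](/[CH:7]=[N:1]/C(C)C)=[N+:3]=[N-:8]>>COC(=O)[c:2]1[cH:7][n:1](C(C)C)[n:8][n:3]1`.

B: What does that make it?

A: The step drawn here, read from left to right, is a ring closure of an alpha-diazoimine to a 1,2,3-triazole.

B: Which bonds change?

A: N1-N8 forms and closes the ring. C2-C7 gains double-bond character, and N1-C7 and C2-N3 drop to single bonds. The drawn product holds a five-membered ring. The isopropyl group stays on N1 and the ester group on C2.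

B: What would one forecast from the structures alone?

A: The lone pair of N1 should attack N8, with only a rotation about C2-C7 needed to bring the two together. The ester group should spread the charge that builds on C2 during the attack. The forecaster judged that the bond-forming event itself should cost little. It reasoned that the price should lie in reorganising the chain and in a mild loss of conjugation.

B: And the energy released?

A: The forecaster expected a triazole ring replacing an open diazo imine to make the closure run downhill. The ester group would temper that gain by stabilising the starting diazo compound.

B: How high is the climb?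

A: One convention comes in here: barriers are counted from the reactant at its lowest located minimum; unless something else is named they are given in electronic energy, in the gas phase, at ωB97M-V/def2-TZVP//B3LYP-D3(BJ)/def2-SVP. The calculation gives the closure a barrier of 9.4 kcal/mol in electronic energy above the reactant at its lowest located minimum at ωB97M-V/def2-TZVP//B3LYP-D3(BJ)/def2-SVP in the gas phase. The blind forecast of 14.0 kcal/mol for the barrier in electronic energy above the reactant at its lowest located minimum at ωB97M-V/def2-TZVP//B3LYP-D3(BJ)/def2-SVP in the gas phase came out 4.6 kcal/mol too high.

B: What if the count starts from the minimum at the reactant end of the path?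

A: The saddle point then carries a barrier of 9.4 kcal/mol in electronic energy above the minimum at the reactant end of the path at ωB97M-V/def2-TZVP//B3LYP-D3(BJ)/def2-SVP in the gas phase.

B: Other levels on the same geometries?

A: Side by side, with the saddle point and the minima on both sides kept as optimised at B3LYP-D3(BJ)/def2-SVP, the barrier in electronic energy above the reactant at its lowest located minimum in the gas phase comes to 7.1 kcal/mol at B3LYP-D3(BJ)/def2-SVP, 10.4 kcal/mol at M06-2X/6-31G(d), 7.3 kcal/mol at PBE0-D3(BJ)/def2-SVP, 9.7 kcal/mol at ωB97X-D/def2-TZVP and 9.4 kcal/mol at ωB97M-V/def2-TZVP.

B: Which shift belongs to each, against the level of the geometry?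

A: Going from B3LYP-D3(BJ)/def2-SVP to M06-2X/6-31G(d)//B3LYP-D3(BJ)/def2-SVP, in electronic energy in the gas phase, raises the barrier, counted from the reactant at its lowest located minimum, by 3.3 kcal/mol.

B: The next level?

A: Going from B3LYP-D3(BJ)/def2-SVP to ωB97X-D/def2-TZVP//B3LYP-D3(BJ)/def2-SVP, in electronic energy in the gas phase, raises the barrier, counted from the reactant at its lowest located minimum, by 2.6 kcal/mol.

B: And the remaining one?

A: Going from B3LYP-D3(BJ)/def2-SVP to PBE0-D3(BJ)/def2-SVP//B3LYP-D3(BJ)/def2-SVP, in electronic energy in the gas phase, moves the barrier, counted from the reactant at its lowest located minimum, by 0.2 kcal/mol, which counts as about the same.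

B: Where does the step lead?

A: The path ends on a reaction energy in electronic energy between the minima at the two ends of the path at B3LYP-D3(BJ)/def2-SVP in the gas phase that comes to -18.0 kcal/mol. The closure shows a reaction energy in electronic energy between the minima at the two ends of the path at ωB97M-V/def2-TZVP//B3LYP-D3(BJ)/def2-SVP in the gas phase that comes to -22.0 kcal/mol. The step also has a reaction energy in electronic energy between the separate, relaxed molecules of the two sides at ωB97M-V/def2-TZVP//B3LYP-D3(BJ)/def2-SVP in the gas phase that comes to -22.0 kcal/mol. The blind forecast of -29.0 kcal/mol for the reaction energy in electronic energy between the separate, relaxed molecules of the two sides at ωB97M-V/def2-TZVP//B3LYP-D3(BJ)/def2-SVP in the gas phase came out 7.0 kcal/mol too low.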